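Start with the drawn structures. The diene `[CH2:7]=[CH:4][C:8](=[CH2:9])F` carries a fluorine on C8, which sits between C4 and the methylene end C9. The other methylene end is C7. In the alkene `[CH2:2]=[C:5](F)C(=O)OC`, C5 bears both a fluorine and the methyl ester group, while C2 is a plain methylene end. The bonds C7-C5 and C9-C2 form, and the product `COC(=O)[C@]1(F)CC=C(F)CC1` holds a six-membered ring. At the saddle point the reacting atoms form a ring of six atoms, in the exo arrangement, with the ester carbonyl group s-cis to the reacting double bond beside it.

How high should the climb be? The forecaster reasoned that the ester group activates the alkene. It thought that the fluorine beside it on C5 would blunt this activation. The forecaster argued that C5 becomes a quaternary centre, which should add some cost. The fluorine on C8 was thought to be a mild perturbation only. For the reaction energy, the forecaster reasoned that two pi bonds would be traded for two sigma bonds in a relaxed ring, and that the fluorines would take away little of that.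

A convention comes before any energy: the level is ωB97M-V/def2-TZVP//B3LYP-D3(BJ)/def2-SVP in the gas phase and the energies are given in electronic energy, unless something else is named; a barrier is counted from the separated molecules. For this saddle point the calculation gives a barrier in electronic energy above the separated molecules at ωB97M-V/def2-TZVP//B3LYP-D3(BJ)/def2-SVP in the gas phase that comes to 20.1 kcal/mol. The blind forecast of 20.0 kcal/mol for the barrier in electronic energy above the separated molecules at ωB97M-V/def2-TZVP//B3LYP-D3(BJ)/def2-SVP in the gas phase lies 0.1 kcal/mol under the calculated value and counts as a hit. On the energy of the whole step, the blind forecast of -40.0 kcal/mol for the reaction energy in electronic energy between the separate, relaxed molecules of the two sides at ωB97M-V/def2-TZVP//B3LYP-D3(BJ)/def2-SVP in the gas phase lies 9.2 kcal/mol over the calculated value.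

What does the kind of energy do to the number? With zero-point energy included there is a barrier in electronic energy with zero-point energy above the separated molecules at ωB97M-V/def2-TZVP//B3LYP-D3(BJ)/def2-SVP in the gas phase that comes to 21.5 kcal/mol. The enthalpy version is a barrier in enthalpy above the separated molecules at ωB97M-V/def2-TZVP//B3LYP-D3(BJ)/def2-SVP in the gas phase that comes to 20.8 kcal/mol. The free energy brings a barrier in free energy (harmonic, 1 atm) above the separated molecules at ωB97M-V/def2-TZVP//B3LYP-D3(BJ)/def2-SVP in the gas phase that comes to 34.6 kcal/mol. Treating the low modes differently yields a barrier in free energy (low modes after Grimme, 1 atm) above the separated molecules at ωB97M-V/def2-TZVP//B3LYP-D3(BJ)/def2-SVP in the gas phase that comes to 35.1 kcal/mol.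

The standard state of a free energy fixes the concentration or pressure at which every species is taken, and for dissolved species the usual choice is one mole per litre. In that standard state the optimised structures lead to a barrier in free energy (harmonic, 1 M) above the separated molecules at ωB97M-V/def2-TZVP//B3LYP-D3(BJ)/def2-SVP in the gas phase that comes to 32.7 kcal/mol.

From where is the count taken? The two partners can also meet in a complex, and from that zero the same saddle point has a barrier in electronic energy above the complex of the two partners at ωB97M-V/def2-TZVP//B3LYP-D3(BJ)/def2-SVP in the gas phase that comes to 22.1 kcal/mol.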